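Student: For the step `C[N:8](C)C.C=CC[CH2:6][Cl:9]>>C=CC[CH2:6][N+:8](C)(C)C.[Cl-:9]`, how high is the barrier, and what does the transition state look like?

Tutor: Seeing only these structures, the forecaster thought that C6 would behave like a simple unbranched primary carbon bearing chlorine, since the double bond should stand too remote to help it. Let me name what is on the board before we follow that thought further.

The step drawn here, read from left to right, is a Menshutkin reaction (an amine with an alkyl halide). Partner A is `C[N:8](C)C`, which bears N8, and partner B is `C=CC[CH2:6][Cl:9]`, which bears C6 and Cl9.

Take your time with the drawings, because everything we say later hangs on the labels. N8 carries three methyl groups and no hydrogen. C6 carries Cl9 and a chain of three more carbons that ends in the double bond. On the right of the arrow, N8 has four bonds to carbon and a formal positive charge, and Cl9 stands alone as chloride. So N8-C6 forms and C6-Cl9 breaks, and those are the two bonds that change.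

Now back to the forecast. The forecaster pictured N8 arriving at C6 opposite Cl9. At the transition state C6-Cl9 should be stretched beyond its normal length, and N8-C6 should still be long compared with its final value. The forecaster reasoned that both bonds would be stretched roughly evenly with charge partly transferred, and it concluded that the transition state would be central. For the height, the forecaster argued from the pairing of a primary chloride with a tertiary amine in a polar medium, and it guessed a single figure. Keep those expectations in mind while we go through the calculation one item at a time: lengths, then energies, then the look of the saddle point.

What path does the calculation find? Along the path the bonds change in one stage, through a saddle point with a single imaginary frequency of 426i cm-1. Does one bond carry the motion of that mode? Of the stretching of the two forming and breaking bonds in the imaginary mode, N8-C6 makes up 50%, and of the stretching of the two forming and breaking bonds in the imaginary mode, C6-Cl9 makes up 50%.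

Start with the bond that has to break. Partner B enters the path with C6-Cl9 measuring 1.84 Å at the reactant end of the path. The optimised saddle point has C6-Cl9 measuring 2.29 Å at the transition state. The forecast of 2.35 Å for C6-Cl9 came out 0.06 Å too long, which counts as a hit.

Turn now to the forming bond. The path ends with N8-C6 measuring 1.52 Å at the product end of the path, and the saddle point has N8-C6 measuring 2.33 Å at the transition state. The forecast of 2.15 Å for N8-C6 came out 0.18 Å too short.

What does it cost to reach that geometry? What follows is electronic energy at ωB97M-V/def2-TZVP on geometries from B3LYP-D3(BJ)/ma-def2-SVP (with p functions on hydrogen) in a conductor-like polarizable continuum model of acetonitrile wherever nothing else is named, with each barrier counted from the separated molecules; the geometries were optimised in that medium too. The cost splits into what each partner pays to take its saddle-point shape and what the two gain from meeting each other. The 0.2 kcal/mol of electronic energy to distort partner A, the 18.8 kcal/mol of electronic energy to distort partner B and the electronic interaction energy of -11.5 kcal/mol between them add up to the barrier of 7.5 kcal/mol in electronic energy above the separated molecules at B3LYP-D3(BJ)/ma-def2-SVP (with p functions on hydrogen) in a conductor-like polarizable continuum model of acetonitrile. Between the two partners, the electronic distortion energy of partner B at B3LYP-D3(BJ)/ma-def2-SVP (with p functions on hydrogen) in a conductor-like polarizable continuum model of acetonitrile, 18.8 kcal/mol, is larger than that of partner A, 0.2 kcal/mol.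

Next, let us price the same structures with several functionals, and keep your eye on the last figure of the row. Keeping the structures of the saddle point and of the minima on both sides as B3LYP-D3(BJ)/ma-def2-SVP (with p functions on hydrogen) gave them, the barrier in electronic energy above the separated molecules in a conductor-like polarizable continuum model of acetonitrile is 7.5 kcal/mol at B3LYP-D3(BJ)/ma-def2-SVP (with p functions on hydrogen), 10.0 kcal/mol at B3LYP-D3(BJ)/def2-TZVP, 13.4 kcal/mol at PBE0-D3(BJ)/def2-TZVP, 14.4 kcal/mol at ωB97X-D/def2-TZVP and 14.5 kcal/mol at ωB97M-V/def2-TZVP. The blind forecast of 24.0 kcal/mol for the barrier in electronic energy above the separated molecules at ωB97M-V/def2-TZVP//B3LYP-D3(BJ)/ma-def2-SVP (with p functions on hydrogen) in a conductor-like polarizable continuum model of acetonitrile came out 9.5 kcal/mol too high. For the step as a whole, the calculation gives a reaction energy of -18.6 kcal/mol in electronic energy between the separate, relaxed molecules of the two sides at ωB97M-V/def2-TZVP//B3LYP-D3(BJ)/ma-def2-SVP (with p functions on hydrogen) in a conductor-like polarizable continuum model of acetonitrile.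

Last comes the look of the transition state. Bond orders are Wiberg bond orders in the IAO basis and charges are IAO charges, at B3LYP-D3(BJ)/ma-def2-SVP (with p functions on hydrogen). The saddle point has a bond order of 0.27 for N8-C6 at the transition state and a bond order of 0.51 for C6-Cl9. N8-C6 has made 29% of its change in bond order, and C6-Cl9 has made 47% of its change in bond order. On average the two forming and breaking bonds stand at 38% of their change in bond order, with a synchronicity of 0.76 at the transition state. The blind forecast that the transition state would be central does not hold: this is an early transition state.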